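Let us start with what is on the board. The reactant `[N:4]1=[CH:7][NH:3][CH2:8][CH2:5]1` is a five-membered ring. N4 is doubly bonded to C7, C7 carries one hydrogen and is singly bonded to N3, and N3 bears a hydrogen of its own. The remaining two ring members, C8 on N3 and C5 on N4, are methylene groups joined to each other. In the product `[N:4](/[CH:7]=[NH+:3]\[CH2-:8])=[CH2:5]` the ring is open. C8-C5 breaks, and it is the only bond between the heavy atoms that is lost. As drawn, N4-C7 drops to a single bond, C7-N3 rises to a double bond, and C5-N4 rises to a double bond, leaving a terminal methylene on N4. N3 is drawn with a positive formal charge and C8 with a negative one, so the open chain carries both charges on neighbouring atoms.

What would one say from the drawings alone? The forecaster reasoned that cutting the ring bond leaves an open form with separated charges that would find only weak support with no surroundings to help. It reasoned that the open chain should therefore sit high above the ring, and that the reverse closure should cost next to nothing. The forecaster concluded that the transition state would be late. It thought that the two nitrogens would ease the cut somewhat, but that the barrier should still approach the whole cost of the cleavage. The forecaster pictured the stretching of the bond and the shift of the charges as one event that would run in one stage.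

Now we walk along the path, and two conventions go on the board beforehand. On the energies: unless something else is named, an energy here is an electronic energy at B3LYP-D3(BJ)/def2-SVP in the gas phase, and a barrier is counted from the minimum at the reactant end of the path. On the bonds: bond orders are Wiberg bond orders in the IAO basis.

The thing to watch in the molecule is the distance between the two methylene carbons. In the calculation, at 24% of the stretch of the path in which the bonds change the electronic energy at B3LYP-D3(BJ)/def2-SVP in the gas phase is 26.4 kcal/mol above the minimum at the reactant end of the path, with C8-C5 at 2.01 Å (bond order 0.84). Next we look at the same pair of carbons at the product end of the stretch, where at 100% of that stretch the energy is 47.9 kcal/mol, with C8-C5 at 2.91 Å (bond order 0.26).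

How high is the top between these two stations, and where does it stand? The computed path has a 50.4 kcal/mol barrier in electronic energy above the minimum at the reactant end of the path at B3LYP-D3(BJ)/def2-SVP in the gas phase. On the same geometries, the second method yields a 59.7 kcal/mol barrier in electronic energy above the minimum at the reactant end of the path at ωB97M-V/def2-TZVP//B3LYP-D3(BJ)/def2-SVP in the gas phase. As to the place of the summit, the transition state lies at 73% of the stretch of the path in which the bonds change.

That leaves the three verdicts. For the height, the blind forecast of 62.0 kcal/mol for the barrier in electronic energy above the minimum at the reactant end of the path at B3LYP-D3(BJ)/def2-SVP in the gas phase came out 11.6 kcal/mol too high. The blind forecast that the transition state would be late holds: judged by how far the bond changes have come, the transition state is late. On the shape of the profile, the forecast that the path would run in one stage holds: the path runs in one stage.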